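Let me read the drawing. The reactant `N#CC[C@H]1C=CCOC1=O` is a six-membered ring with five carbons and one oxygen. I take the labels from `N#CC[C@H:3]1[CH:7]=[CH:1][CH2:5][O:9][C:2]1=O`. C2 is the carbonyl carbon of the ester group, and O9 is the ester oxygen inside the ring. C3 is bonded to C2 and carries a side chain: a methylene that ends in the cyano group. C5 is a ring methylene bonded to O9. C7 and C1 share the ring's double bond, with C7 next to C3 and C1 next to C5. That closes the ring: C3, C7, C1, C5, O9, C2.

Now the change itself. The step is `N#CC[C@H:3]1[CH:7]=[CH:1][CH2:5][O:9][C:2]1=O>>N#CC/[CH:3]=[CH:7]\[CH:1]=[CH2:5].O=[C:2]=[O:9]`. I read off two products: the open chain `[CH2:5]=[CH:1]/[CH:7]=[CH:3]\CC#N` and `O=[C:2]=[O:9]`. Two bonds break: C3-C2 and C5-O9. The ring opens at both, and C2 leaves with O9 and its carbonyl oxygen. C3-C7 rises to a double bond. C1-C5 rises to a double bond. C7-C1 drops to a single bond. O9-C2 rises to a double bond. The side chain stays on C3. I am sure of this much from the drawing alone.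

What is open? I write down my questions. How high is the barrier? Where on the path does the transition state lie? Do C3-C2 and C5-O9 change together, or one after the other? I will follow the two breaking bonds by length and bond order, and by bond order is meant the Wiberg bond order in the IAO basis.

I start walking now, and what follows is electronic energy at B3LYP-D3(BJ)/def2-SVP in the gas phase wherever nothing else is named, with each barrier counted from the minimum at the reactant end of the path. What do the two breaking bonds look like near the start of the stretch? 3% into the stretch of the path in which the bonds change, the electronic energy at B3LYP-D3(BJ)/def2-SVP in the gas phase stands at 17.9 kcal/mol above the minimum at the reactant end of the path; C3-C2 is 1.53 Å long (bond order 0.92), C5-O9 is 1.65 Å long (0.84).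

Next I go to the top of the climb. Where does the transition state lie? The transition state lies at 51% of the stretch of the path in which the bonds change. I want that position in terms of the bonds as well. Judged by how far the bond changes have come, the transition state is central. How high is this point? The calculation gives a barrier in electronic energy above the minimum at the reactant end of the path at B3LYP-D3(BJ)/def2-SVP in the gas phase that comes to 46.8 kcal/mol. Right beside it stands a barrier in electronic energy above the minimum at the reactant end of the path at ωB97M-V/def2-TZVP//B3LYP-D3(BJ)/def2-SVP in the gas phase that comes to 52.4 kcal/mol. I have my height, so I move on.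

Now the sequence. Which of the two breaking bonds moves first? Along the path C5-O9 changes before C3-C2. I want the places on the path for each. C5-O9 reaches half of its change at 40% of the stretch of the path in which the bonds change, and then C3-C2 reaches half of its change at 59% of that stretch. What do the two bonds show at the saddle point itself? At the transition state, C3-C2 is less advanced than C5-O9. How many stages does the path have? The path runs in one stage.

One more look. I go down the far side, toward the open chain and the departing `O=[C:2]=[O:9]`. What remains of the two breaking bonds near the product end? 96% into the stretch of the path in which the bonds change, the electronic energy at B3LYP-D3(BJ)/def2-SVP in the gas phase stands at 24.7 kcal/mol above the minimum at the reactant end of the path; C3-C2 is 2.34 Å long (bond order 0.09), C5-O9 is 2.48 Å long (0.02).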